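`N[c:9]1[cH:3][cH:7][nH][cH:1]1`

An amino group sits on C9, and the ring nitrogen with its hydrogen sits between C1 and C7, in the step `N[c:9]1[cH:3][cH:7][nH][cH:1]1>>N[C:9]1=[CH:3][CH:7]2N[CH:1]12`. Its class: steps of two public data sets, computed anew, in which bonds between the same elements form, break and change their order in the same pattern.

What is the reactant? It is `N[c:9]1[cH:3][cH:7][nH][cH:1]1`, an aminopyrrole: a five-membered ring of four carbons and one nitrogen. Going round from the nitrogen, the ring runs through C1, C9, C3 and C7 and back to the nitrogen. C1, C3 and C7 each carry one hydrogen, and C9 carries the amino group. Drawn with localised bonds, the ring has a double bond at C9-C1 and another at C7-C3, linked by the single bond C9-C3.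

Which atoms join? C1 and C7 are the two ring carbons bonded to the nitrogen, and in the reactant they have no bond to each other. C1-C7 forms, and it is the one new bond of the step. No bond of the ring breaks, and no hydrogen changes its place.

What becomes of the remaining ring bonds? C9-C1 drops to a single bond. C7-C3 drops to a single bond. C9-C3 rises to a double bond.

What is new in the product? It is `N[C:9]1=[CH:3][CH:7]2N[CH:1]12`, a fused bicyclic structure in which C1-C7 is shared by two rings: a three-membered ring with the nitrogen and a four-membered ring with C9 and C3. C1 and C7 each now bear a hydrogen, the nitrogen and two carbons, and the amino group stands on one end of the new double bond.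

Counted from the minimum at the reactant end of the path: electronic energies, gas phase, geometries from B3LYP-D3(BJ)/def2-SVP throughout.

The barrier of this step: 99.4 kcal/mol at M06-2X/def2-TZVP; 97.6 kcal/mol at ωB97M-V/def2-TZVP; the move, -1.8 kcal/mol. The 60 steps of its class computed alike show -1.2 kcal/mol in the median for that change, eight of ten between -1.9 kcal/mol and -0.7 kcal/mol: this step lies inside that span. A next step of this class computed alike: its barrier at M06-2X/def2-TZVP plus the class's median, give or take 0.7 kcal/mol, is what to expect at ωB97M-V/def2-TZVP: it held in eight of ten or more of these steps. This step's own sum, 98.2 kcal/mol, misses its barrier at ωB97M-V/def2-TZVP by 0.6 kcal/mol: within the allowance; with nothing added the two barriers lie 1.8 kcal/mol apart; this step is one of the 60 steps counted.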